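Which bonds change in this step, and what barrier do two kinds of calculation give for it? In `Fc1cccc([C:8]2=[CH:11][CH2:4][CH:5]=[CH:10][CH2:7]2)c1>>Fc1cccc(-[c:8]2[cH:11][cH:4][cH:5][cH:10][cH:7]2)c1.[H][H]`, the reacting carbons C4 and C7 are the two methylene carbons of a six-membered ring, and a meta-fluorophenyl group sits on C8, the ring neighbour of C7. The step drawn here, read from left to right, is a loss of dihydrogen from a cyclohexa-1,4-diene to an arene. C4 lies between C11 and C5, and each of these bears one hydrogen. C7 lies between C8 and C10, and C10 also bears one hydrogen. The two drawn ring double bonds are C8-C11 and C5-C10, and each joins a neighbour of C4 to a neighbour of C7. H4 leaves C4 as the C4-H4 bond breaks, and H7 leaves C7 as the C7-H7 bond breaks. The H4-H7 bond forms, and these two atoms depart as dihydrogen. New in the organic product is a benzene ring made of C4, C5, C10, C7, C8 and C11, in which C4 and C7 each bear one hydrogen. Counted from the reactant at its lowest located minimum: electronic energies, gas phase, geometries from B3LYP-D3(BJ)/def2-SVP throughout. 46.3 kcal/mol at B3LYP-D3(BJ)/def2-SVP, 46.4 kcal/mol at B3LYP-D3(BJ)/def2-TZVP: this step's barrier moves by +0.1 kcal/mol between the two. Of its class 100 steps are computed alike: for them that move has a median of +0.4 kcal/mol, and eight of ten lie between +0.2 kcal/mol and +0.6 kcal/mol: this step lies under the lower end of that span. An estimate for a next step of the class computed alike: its barrier at B3LYP-D3(BJ)/def2-SVP and the class's median on top, 0.2 kcal/mol either way, for the barrier at B3LYP-D3(BJ)/def2-TZVP; eight of ten or more of the counted steps bear that out. 0.1 kcal/mol is this step's miss with nothing added, 0.3 kcal/mol its miss with the median added (46.3 kcal/mol gives 46.7 kcal/mol, against 46.4 kcal/mol at B3LYP-D3(BJ)/def2-TZVP); the second is outside the allowance; for this one step adding the median widens the miss. This step belongs to the 100 steps counted.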